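`C/[C:7](C1CC1)=[S+:4]\[O-:5].FC(F)(F)[C:3]#[C:8]C(F)(F)F`

Five atoms make up the ring in which the bonds change, C7, S4 and O5 from one molecule and C3 and C8 from the other, in the reaction `C/[C:7](C1CC1)=[S+:4]\[O-:5].FC(F)(F)[C:3]#[C:8]C(F)(F)F>>C[C@@:7]1(C2CC2)[S:4][O:5][C:8](C(F)(F)F)=[C:3]1C(F)(F)F`. As drawn, from left to right, this step is a 1,3-dipolar cycloaddition of a sulfine (a thiocarbonyl oxide) to an alkyne.

The sulfine `C/[C:7](=[S+:4]\[O-:5])C1CC1` holds a chain of three atoms, C7, S4 and O5. S4 stands in the middle of it with a formal positive charge, O5 carries a formal negative charge, and C7 is double-bonded to S4. C7 also bears a methyl group and a cyclopropyl group. The alkyne `FC(F)(F)[C:3]#[C:8]C(F)(F)F` has a triple bond between C3 and C8, and each of these two carbons bears a trifluoromethyl group.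

Now read across to `C[C@@:7]1(C2CC2)[S:4][O:5][C:8](C(F)(F)F)=[C:3]1C(F)(F)F`. The ring runs C7, S4, O5, C8, C3 and back to C7. C7-C3 forms, and O5-C8 forms. C7-S4 drops to a single bond. Between C3 and C8 the drawing shows a double bond, with a trifluoromethyl group still on each carbon. S4-O5 is drawn single on both sides. C7 keeps its methyl and cyclopropyl groups, and the two formal charges are gone from the drawing. Three things remain open: the height of the pass, the place of the transition state on the path, and the way the two new bonds share the path.

What do the two gaps across the ring look like at the opening of the stretch of the path in which the bonds change? For the energies, barriers are counted from the complex of the two partners; unless something else is named they are given in electronic energy, in the gas phase, at B3LYP-D3(BJ)/def2-SVP. For the bonds, the bond orders are of Wiberg's kind, in the IAO basis. The gaps to look at are the ones that the new bonds have to span, one at each end of the chain. 3% into the stretch of the path in which the bonds change, the electronic energy at B3LYP-D3(BJ)/def2-SVP in the gas phase stands at 8.3 kcal/mol above the complex of the two partners; C7-C3 is 2.90 Å long (bond order 0.04), O5-C8 is 2.40 Å long (0.10).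

How high is the pass that the path has to cross? The climb to the transition state is a barrier in electronic energy above the complex of the two partners at B3LYP-D3(BJ)/def2-SVP in the gas phase that comes to 13.9 kcal/mol. Beside it stands a barrier in electronic energy above the complex of the two partners at ωB97M-V/def2-TZVP//B3LYP-D3(BJ)/def2-SVP in the gas phase that comes to 19.8 kcal/mol.

Where along the stretch does this transition state lie? The transition state comes at 39% of the stretch of the path in which the bonds change. Judged by how far the bond changes have come, the transition state is early.

Do the two new bonds change together, or one after the other? The answer lies in the path as a whole and in the mark that each bond passes on it. Along the path the bonds change in one stage. O5-C8 is half changed at 48% of the stretch of the path in which the bonds change, and C7-C3 is half changed at 58% of that stretch.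

What has become of the two gaps beyond those marks? The atoms to watch are the same four at the ends of the gaps, now on the product side of the transition state. 76% into the stretch of the path in which the bonds change, the electronic energy at B3LYP-D3(BJ)/def2-SVP in the gas phase stands at 13.1 kcal/mol below the complex of the two partners; C7-C3 is 2.01 Å long (bond order 0.75), O5-C8 is 1.40 Å long (1.00). At 76% of that stretch the path is not yet at its end: the energy there lies 43.2 kcal/mol above the minimum at the product end of the path. The step as a whole comes out with a -56.3 kcal/mol reaction energy in electronic energy between the minima at the two ends of the path at B3LYP-D3(BJ)/def2-SVP in the gas phase. A basis as small as def2-SVP describes oxidised sulfur poorly. This step's reaction energy is better taken from ωB97M-V/def2-TZVP, which on the same geometries gives -49.5 kcal/mol.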